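Which groups sit on the reacting atoms, and what can be trusted from the drawing alone? The reaction as drawn is `C=[CH:9][NH:6][C:5](=O)[NH:8]N>>C=[CH:9][NH:8]N.O=[C:5]=[NH:6]`. C9 is the carbon of the vinyl group that bears N6. N6 also carries the carbonyl carbon C5. On its other side C5 carries N8, and N8 carries a terminal amino group. That much is certain, and so is the bookkeeping across the arrow. N8-C9 forms. N6-C9 breaks, and N8-C5 breaks. N6-C5 rises to a double bond. The vinyl group ends up on N8 in `C=[CH:9][NH:8]N`, and C5 leaves with N6 and its oxygen as `[NH:6]=[C:5]=O`. At the transition state the reacting atoms C9, N6, C5 and N8 form a ring of four atoms.

What may be supposed from this? From these structures the forecaster reasoned that so tight a ring would force poor orbital overlap. It also reasoned that a trigonal vinylic carbon would resist attack from the side by a nitrogen lone pair. The forecaster concluded that both features would push the barrier up. The forecaster thought N8 the more nucleophilic centre. It expected the path to begin with N8 loosening its bond to C5 and swinging toward C9. The N8-C5 bond was expected to go before the vinyl carbon moved across. The transfer of C9 should then come in a second phase past the saddle point. The forecaster pictured two stages through a single transition state. It expected that transition state to lie late, with the substitution at the vinylic carbon still completing on the way down.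

What would have to be known to test such a picture? The height of the saddle point, its place along the path, and the spacing of the bond changes. Two conventions come before any of these. Barriers are counted from the minimum at the reactant end of the path; unless something else is named they are given in electronic energy, in the gas phase, at B3LYP-D3(BJ)/def2-SVP. Beside that, the bond orders are of Wiberg's kind, in the IAO basis. Every position from here on is a share of the stretch of the path in which the bonds change.

One place to look on the climb is the distance N8-C9, beside N6-C9 and N8-C5. At 25% of the stretch of the path in which the bonds change the electronic energy at B3LYP-D3(BJ)/def2-SVP in the gas phase is 17.1 kcal/mol above the minimum at the reactant end of the path, with N8-C9 at 2.47 Å (bond order 0.04), N6-C9 at 1.43 Å (1.00), N8-C5 at 1.45 Å (0.95).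

How much does it cost to reach the saddle point? The calculation finds a barrier of 65.9 kcal/mol in electronic energy above the minimum at the reactant end of the path at B3LYP-D3(BJ)/def2-SVP in the gas phase. Beside it stands a barrier of 64.3 kcal/mol in electronic energy above the minimum at the reactant end of the path at ωB97M-V/def2-TZVP//B3LYP-D3(BJ)/def2-SVP in the gas phase. The blind forecast of 55.0 kcal/mol for the barrier in electronic energy above the minimum at the reactant end of the path at B3LYP-D3(BJ)/def2-SVP in the gas phase was 10.9 kcal/mol too low.

Where, then, does the saddle point sit? The transition state lies at 60% of the stretch of the path in which the bonds change. A position alone is thin evidence, so the three distances and their bond orders have to be read there too. At 60% of the stretch of the path in which the bonds change the electronic energy at B3LYP-D3(BJ)/def2-SVP in the gas phase is 65.9 kcal/mol above the minimum at the reactant end of the path, with N8-C9 at 1.63 Å (bond order 0.73), N6-C9 at 1.78 Å (0.55), N8-C5 at 1.55 Å (0.75). The blind forecast that the transition state would be late does not hold: judged by how far the bond changes have come, the transition state is central. N8-C9 is further along than N8-C5 at the transition state.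

Now the shape of the path. The blind forecast that the path would run in two stages does not hold: along the path the bonds change in one stage. Where does each bond reach the middle of its change? N8-C9 reaches half of its change at 56% of the stretch of the path in which the bonds change, N6-C9 reaches half of its change at 60% of that stretch, and N8-C5 reaches half of its change at 75% of that stretch. Next, the sequence of events. The blind forecast that N8-C5 would change before N6-C9 along the path has the numbers leaning against it: they put N6-C9 ahead, though not by enough on every measure for a firm call.

One question remains on the far side of the saddle point: where do these atoms stand at the close of the stretch? The same three distances are the ones to check. At 100% of the stretch of the path in which the bonds change the electronic energy at B3LYP-D3(BJ)/def2-SVP in the gas phase is 25.5 kcal/mol above the minimum at the reactant end of the path, with N8-C9 at 1.39 Å (bond order 1.12), N6-C9 at 2.72 Å (0.01), N8-C5 at 2.32 Å (0.10). At 100% of that stretch the path is not yet at its end: the energy there lies 12.6 kcal/mol above the minimum at the product end of the path. The step has a 12.9 kcal/mol reaction energy in electronic energy between the minima at the two ends of the path at B3LYP-D3(BJ)/def2-SVP in the gas phase.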